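Which groups sit on the reacting atoms of `Fc1ccc([C:8]#[N+:4][O-:2])cc1.C1[CH:3]=[CH:1]1>>Fc1ccc([C:8]2=[N:4][O:2][C@@H:1]3C[C@H:3]23)cc1`? C8 carries a para-fluorophenyl group and is joined by a triple bond to N4. N4 bears a formal plus charge and is singly bonded to O2, which bears a formal minus charge. This linear unit is a nitrile oxide, and neither N4 nor O2 carries a hydrogen. The other partner is cyclopropene, a ring of three carbons. C1 and C3 are joined by its double bond, each bears one hydrogen, and a methylene carbon links them.

Which bonds must change to reach the product? C8 and O2 are the two ends of the nitrile oxide, and C3 and C1 are the two ends of the double bond. The structures pair them off: C8-C3 forms and O2-C1 forms. C8-N4 drops to a double bond. C3-C1 drops to a single bond. The formal charges on N4 and O2 are gone in the product as drawn.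

What does the product look like? Walking round the new ring from C8 leads to N4, O2, C1 and C3, then back to C8, which makes five ring atoms. The methylene carbon still bridges C1 and C3, so the ring of three carbons stays, and it shares those two atoms with the new ring. The para-fluorophenyl group stays on C8, which is now a ring carbon.

What shape does the saddle point have? At the transition state the reacting atoms form a ring of five atoms, and both new bonds belong to this same step.

How high is the barrier to that ring?

Energies are electronic, at B3LYP-D3(BJ)/def2-SVP; the barrier is counted from the complex of the two partners; each number in a solvent rests on single points at the gas-phase geometries and is set against the gas phase; 0.5 kcal/mol or less counts as about the same. The calculation gives the step a barrier of 10.4 kcal/mol in the gas phase.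

For acetonitrile, the conductor-like model raises the barrier by 0.5 kcal/mol; SMD raises it by 0.7 kcal/mol: the first counts as about the same as in the gas phase.

For toluene, the conductor-like model raises the barrier by 0.3 kcal/mol; SMD raises it by 0.7 kcal/mol: the first counts as about the same as in the gas phase.

In the conductor-like model the barrier comes out about the same in acetonitrile and in toluene: 0.2 kcal/mol apart.

By charge is meant the IAO charge. The labelled atoms are C8, N4 and O2 of the nitrile oxide and C1 and C3, the two alkene carbons of cyclopropene; at them the new bonds C8-C3 and O2-C1 form, C8-N4 drops to a double bond and C3-C1 drops to a single bond. At the transition state the labelled atoms bear about as much charge, signs aside, as at the reactant end of the path. Take 100 steps computed alike whose labelled atoms bear about as much charge, signs aside, at the transition state: acetonitrile in the conductor-like model lowers the barrier in 51 of them, leaves it about the same in 33 and raises it in 16; this step is among the 33 with about the same barrier; in SMD acetonitrile raises this step's barrier.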